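`Nc1no[cH:5]c1[NH2:8]`

Look at what has to happen here: C5-H5 breaks, and N8-H5 forms. That is the whole list, one hydrogen handed from a ring carbon to the nitrogen of the amino group on the neighbouring ring carbon. Written out, the step is `Nc1no[cH:5]c1[NH2:8]>>Nc1no[c-:5]c1[NH3+:8]`.

Read the reactant `Nc1no[cH:5]c1[NH2:8]` with me. The ring has five members, with an oxygen and a nitrogen side by side in it. C5 is bonded to that ring oxygen and carries H5. The carbon next to C5 carries N8, an amino nitrogen with two hydrogens of its own. A second amino group sits on the remaining ring carbon and takes no part.

What does the product `Nc1no[c-:5]c1[NH3+:8]` look like? N8 now holds three hydrogens and a formal positive charge, and C5 is left with a formal negative charge. Both charges sit in one molecule, on atoms separated by a single ring carbon.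

You need a convention before any energy is named, so take this down: what follows is electronic energy at B3LYP-D3(BJ)/def2-SVP in the gas phase wherever nothing else is named, with each barrier counted from the minimum at the reactant end of the path. The saddle point and the minima on both sides of it were optimised at B3LYP-D3(BJ)/def2-SVP, and every other level is a single point on those geometries.

Now the questions. How high is the barrier for this hydrogen transfer? And what happens to the number when you ask a different level?

Take the shifts one at a time. You leave out the dispersion term and keep everything else: in electronic energy in the gas phase, the change from B3LYP-D3(BJ)/def2-SVP to B3LYP/def2-SVP//B3LYP-D3(BJ)/def2-SVP moves the barrier, counted from the minimum at the reactant end of the path, by 0.0 kcal/mol, which counts as about the same. Next you go to the third level, and in electronic energy in the gas phase, the change from B3LYP-D3(BJ)/def2-SVP to M06-2X/def2-TZVP//B3LYP-D3(BJ)/def2-SVP raises the barrier, counted from the minimum at the reactant end of the path, by 1.4 kcal/mol.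

With the shifts in your notes, you can write down the barriers themselves: on the geometries optimised at B3LYP-D3(BJ)/def2-SVP, the saddle point's and those of the minima on both sides, the barrier in electronic energy above the minimum at the reactant end of the path in the gas phase comes to 76.7 kcal/mol at B3LYP-D3(BJ)/def2-SVP, 76.7 kcal/mol at B3LYP/def2-SVP and 78.1 kcal/mol at M06-2X/def2-TZVP.

What about the energy of the product side? At the geometry's own level the calculation finds a 66.4 kcal/mol reaction energy in electronic energy between the minima at the two ends of the path at B3LYP-D3(BJ)/def2-SVP in the gas phase. The single points on the same minima yield a 66.6 kcal/mol reaction energy in electronic energy between the minima at the two ends of the path at B3LYP/def2-SVP//B3LYP-D3(BJ)/def2-SVP in the gas phase. For the third level, write down a 64.8 kcal/mol reaction energy in electronic energy between the minima at the two ends of the path at M06-2X/def2-TZVP//B3LYP-D3(BJ)/def2-SVP in the gas phase.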